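The forecaster had the drawn structures and the list of bonds that change, and it had nothing from the calculation: no energy, no length, no bond order. The drawing runs `C[C:9](C)(/[CH:3]=[CH:7]/C=O)[O:5][C:1](C(F)(F)F)=[NH:8]>>C[C:9](C)=[CH:3][C@@H:7](C=O)[NH:8][C:1](C(F)(F)F)=[O:5]`. As drawn, from left to right, this step is a [3,3]-sigmatropic rearrangement of an allylic imidate to an amide (the Overman type).

Start with what can be read off the left side. C1 bears the trifluoromethyl group, is double-bonded to N8 and is single-bonded to O5. O5 leads on to C9, a carbon with two methyl groups. C9 is joined to C3, C3 and C7 share the double bond, and C7 carries the aldehyde group. Going to the right side, N8-C7 forms and O5-C9 breaks. C1-O5 rises to a double bond, while N8-C1 drops to a single bond. C9-C3 rises to a double bond, while C3-C7 drops to a single bond.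

The forecaster reasoned that a tertiary C9 would hold O5 weakly and would carry positive charge well. It pictured a loose transition state as a result. It expected O5-C9 to be stretched a long way at that point, and it expected N8-C7 to be long there too. The forecaster also thought that forming a trisubstituted alkene would lower the barrier. It thought the trifluoromethyl group would make the amide product very stable, and it concluded that the step should run strongly downhill. The forecaster concluded that an easily loosened bond and a strongly downhill step would give an early transition state. It expected a barrier of the height typical for an imidate rearrangement that is thermally feasible but not fast.

Now to the computed values, energies to begin with. For everything that follows, energies are given in free energy (harmonic, 1 M) at ωB97M-V/def2-TZVP//B3LYP-D3(BJ)/def2-SVP in the gas phase and a barrier is counted from the reactant at its lowest located minimum, unless something else is named. This step carries a reaction energy that comes to -17.7 kcal/mol in free energy (harmonic, 1 M) between the reactant and the product, each at its lowest located minimum at ωB97M-V/def2-TZVP//B3LYP-D3(BJ)/def2-SVP in the gas phase. The climb to the saddle point comes out as a barrier of 32.5 kcal/mol in free energy (harmonic, 1 M) above the reactant at its lowest located minimum at ωB97M-V/def2-TZVP//B3LYP-D3(BJ)/def2-SVP in the gas phase. The blind forecast of 26.0 kcal/mol for the barrier in free energy (harmonic, 1 M) above the reactant at its lowest located minimum at ωB97M-V/def2-TZVP//B3LYP-D3(BJ)/def2-SVP in the gas phase turned out 6.5 kcal/mol too low.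

Next, the geometry. The reacting atoms form a ring of six atoms, laid out as a chair, and the saddle point has a single imaginary frequency of 301i cm-1. Along the path the bonds change in one stage.

The forming bond comes up for inspection with N8-C7 measuring 2.28 Å at the transition state. The forecast of 2.25 Å for N8-C7 turned out 0.03 Å too short, which counts as a hit. The path then carries this bond on to N8-C7 measuring 1.46 Å at the product end of the path.

The breaking bond begins as O5-C9 measuring 1.45 Å at the reactant end of the path. The optimised saddle point has O5-C9 measuring 2.13 Å at the transition state. The forecast of 2.05 Å for O5-C9 turned out 0.08 Å too short, which counts as a hit. In the imaginary mode, N8-C7 makes up 50% of the stretching of the two forming and breaking bonds in the imaginary mode.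

How far have the bonds come at this point? By bond order is meant the Wiberg bond order in the IAO basis, by charge the IAO charge, at B3LYP-D3(BJ)/def2-SVP. Around C1 the calculation has a bond order of 1.43 for C1-O5 at the transition state and a bond order of 1.52 for N8-C1. Around C3 the values are a bond order of 1.35 for C9-C3 and a bond order of 1.51 for C3-C7. O5 goes from a charge of -0.34 e on O5 at the reactant end of the path to a charge of -0.46 e on O5 at the transition state. For the two bonds in the drawing that form and break, the saddle point has a bond order of 0.24 for N8-C7 and a bond order of 0.25 for O5-C9. N8-C7 has made 25% of its change in bond order, and O5-C9 has made 71% of its change in bond order. On average the two forming and breaking bonds stand at 48% of their change in bond order. The blind forecast that the transition state would be early does not hold: this is a central transition state.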